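What do the drawn structures commit us to, before any energy enters? The reaction is `C[C:3](=[CH2:5])[C:4](F)=[CH2:7].c1cc(C[CH:9]=[O:1])ccn1>>C[C:3]1=[C:4](F)[CH2:7][O:1][C@@H:9](Cc2ccncc2)[CH2:5]1`. In the diene, C3 carries a methyl group and C4 carries a fluorine atom, and these two neighbours stand between the methylene ends C5 and C7. In the other partner, the aldehyde carbon C9 carries a methylene group leading to a pyridine ring, and its oxygen is O1. The step drawn here, read from left to right, is a hetero-Diels-Alder reaction of a diene with a heterodienophile.

Which bonds have to change? Two bonds form, C5-C9 and C7-O1. C9-O1 drops to a single bond, C5-C3 and C4-C7 each drop to a single bond, and C3-C4 rises to a double bond. The drawn product holds a six-membered ring with O1 in it. At the saddle point the reacting atoms form a ring of six atoms, and the shape is exo.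

A sceptic asks next where that saddle point was found. The saddle point and the minima on both sides were optimised at B3LYP-D3(BJ)/def2-SVP, and every other level here is a single point on those geometries. Two questions stay open. How high is the barrier, and how far does that number differ from level to level?

What follows is electronic energy at B3LYP-D3(BJ)/def2-SVP in the gas phase, with each barrier counted from the separated molecules, wherever nothing else is named. The calculation finds a barrier that comes to 19.6 kcal/mol above the separated molecules, in electronic energy at B3LYP-D3(BJ)/def2-SVP in the gas phase. For the overall step, the two sides are linked by a reaction energy that comes to -28.5 kcal/mol between the separate, relaxed molecules of the two sides, in electronic energy at B3LYP-D3(BJ)/def2-SVP in the gas phase.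

What is the dispersion term worth in that barrier? At B3LYP-D3(BJ)/def2-SVP, in electronic energy, the D3(BJ) dispersion term lowers the barrier, counted from the separated molecules, by 8.8 kcal/mol. Now take the level that carries no such term. Its answer for the climb is a barrier that comes to 28.4 kcal/mol above the separated molecules, in electronic energy at B3LYP/def2-SVP//B3LYP-D3(BJ)/def2-SVP in the gas phase. Its answer for the overall step is a reaction energy that comes to -21.8 kcal/mol between the separate, relaxed molecules of the two sides, in electronic energy at B3LYP/def2-SVP//B3LYP-D3(BJ)/def2-SVP in the gas phase.

Does a change of basis set alone matter here? That level brings a barrier that comes to 18.4 kcal/mol above the separated molecules, in electronic energy at B3LYP-D3(BJ)/6-31G(d)//B3LYP-D3(BJ)/def2-SVP in the gas phase. The overall step comes with a reaction energy that comes to -28.5 kcal/mol between the separate, relaxed molecules of the two sides, in electronic energy at B3LYP-D3(BJ)/6-31G(d)//B3LYP-D3(BJ)/def2-SVP in the gas phase. Set against B3LYP-D3(BJ)/def2-SVP, B3LYP-D3(BJ)/6-31G(d)//B3LYP-D3(BJ)/def2-SVP lowers the barrier, counted from the separated molecules, by 1.2 kcal/mol; both barriers are in electronic energy in the gas phase.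

And a different functional on the original basis set? One such level yields a barrier that comes to 17.6 kcal/mol above the separated molecules, in electronic energy at PBE0-D3(BJ)/def2-SVP//B3LYP-D3(BJ)/def2-SVP in the gas phase. Beside it stands a reaction energy that comes to -37.0 kcal/mol between the separate, relaxed molecules of the two sides, in electronic energy at PBE0-D3(BJ)/def2-SVP//B3LYP-D3(BJ)/def2-SVP in the gas phase. Set against B3LYP-D3(BJ)/def2-SVP, PBE0-D3(BJ)/def2-SVP//B3LYP-D3(BJ)/def2-SVP lowers the barrier, counted from the separated molecules, by 2.0 kcal/mol; both barriers are in electronic energy in the gas phase.

A further functional has to be tested on that basis set too. Here the answer is a barrier that comes to 22.7 kcal/mol above the separated molecules, in electronic energy at ωB97X-D/def2-SVP//B3LYP-D3(BJ)/def2-SVP in the gas phase. The overall step then shows a reaction energy that comes to -34.1 kcal/mol between the separate, relaxed molecules of the two sides, in electronic energy at ωB97X-D/def2-SVP//B3LYP-D3(BJ)/def2-SVP in the gas phase. Set against B3LYP-D3(BJ)/def2-SVP, ωB97X-D/def2-SVP//B3LYP-D3(BJ)/def2-SVP raises the barrier, counted from the separated molecules, by 3.1 kcal/mol; both barriers are in electronic energy in the gas phase.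

One level remains, and it differs in functional and in basis set alike. What does it say? It assigns a barrier that comes to 25.9 kcal/mol above the separated molecules, in electronic energy at ωB97M-V/def2-TZVP//B3LYP-D3(BJ)/def2-SVP in the gas phase. For the overall step it assigns a reaction energy that comes to -28.3 kcal/mol between the separate, relaxed molecules of the two sides, in electronic energy at ωB97M-V/def2-TZVP//B3LYP-D3(BJ)/def2-SVP in the gas phase. Set against B3LYP-D3(BJ)/def2-SVP, ωB97M-V/def2-TZVP//B3LYP-D3(BJ)/def2-SVP raises the barrier, counted from the separated molecules, by 6.3 kcal/mol; both barriers are in electronic energy in the gas phase.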